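The nitrone `C1CC1[N+:6](=[CH2:8])[O-:5]` carries a cyclopropyl group on N6, which bears a formal positive charge. N6 is also bonded to O5, with its formal negative charge, and to the methylene carbon C8. The alkyne `C[C:9]#[C:2]c1ccoc1` has a methyl group on C9 and a furan ring on C2. The whole reaction as drawn is `C1CC1[N+:6](=[CH2:8])[O-:5].C[C:9]#[C:2]c1ccoc1>>C[C:9]1=[C:2](c2ccoc2)[O:5][N:6](C2CC2)[CH2:8]1`.

The step drawn here, read from left to right, is a 1,3-dipolar cycloaddition of a nitrone to an alkyne.

Two bonds form, C8-C9 and O5-C2. C8-N6 drops to a single bond, and C9-C2, a triple bond on the left, stands as a double bond in the product. At the saddle point the reacting atoms form a ring of five atoms. The saddle point and the minima on both sides were optimised at B3LYP-D3(BJ)/def2-SVP, and every other level named below is a single point on those structures. How high is the barrier to this ring closure at each level, and how far do the numbers differ from level to level?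

For the energies that now enter, here the level is B3LYP-D3(BJ)/def2-SVP in the gas phase, energies are told in electronic energy and a barrier is measured from the separated molecules, save where something else is named. For the passage from nitrone and alkyne to the saddle point, the calculation gives a barrier of 9.5 kcal/mol at B3LYP-D3(BJ)/def2-SVP in the gas phase, in electronic energy, above the separated molecules. A single point at a second level yields a barrier of 14.2 kcal/mol at M06-2X/6-311+G(d,p)//B3LYP-D3(BJ)/def2-SVP in the gas phase, in electronic energy, above the separated molecules. The third level, again as a single point, arrives at a barrier of 8.4 kcal/mol at PBE0-D3(BJ)/def2-SVP//B3LYP-D3(BJ)/def2-SVP in the gas phase, in electronic energy, above the separated molecules.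

What separates the two reactants from the ring product `CC1=C(c2ccoc2)ON(C2CC2)C1` in energy? The optimised minima have a -47.4 kcal/mol reaction energy at B3LYP-D3(BJ)/def2-SVP in the gas phase, in electronic energy, between the separate, relaxed molecules of the two sides. The second level assigns the step a -47.4 kcal/mol reaction energy at M06-2X/6-311+G(d,p)//B3LYP-D3(BJ)/def2-SVP in the gas phase, in electronic energy, between the separate, relaxed molecules of the two sides. The third level assigns it a -54.8 kcal/mol reaction energy at PBE0-D3(BJ)/def2-SVP//B3LYP-D3(BJ)/def2-SVP in the gas phase, in electronic energy, between the separate, relaxed molecules of the two sides.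

Back at the saddle point, what separates each single-point barrier from that of the geometry's own level? With B3LYP-D3(BJ)/def2-SVP as the reference, M06-2X/6-311+G(d,p)//B3LYP-D3(BJ)/def2-SVP gives a barrier, counted from the separated molecules, that is 4.7 kcal/mol higher, in electronic energy in the gas phase. For the remaining level, with B3LYP-D3(BJ)/def2-SVP as the reference, PBE0-D3(BJ)/def2-SVP//B3LYP-D3(BJ)/def2-SVP gives a barrier, counted from the separated molecules, that is 1.1 kcal/mol lower, in electronic energy in the gas phase.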